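A: Take the reaction as drawn: `O=C(/[CH:3]=[CH:8]/c1ccc(c2oc(cc12)-c1ccc(c(c1)O)O)O)N1CCOCC1.[CH:6]1[CH:4]=[CH:5]C[CH:1]=1>>O=C([C@@H:3]1[C@@H:8](c2ccc(O)c3oc(cc23)-c2cc(O)c(cc2)O)[C@H:5]2[CH:4]=[CH:6][C@@H:1]1C2)N1CCOCC1`. C3 carries the morpholine amide carbonyl, and C8 carries the benzofuran ring. In the cyclopentadiene, a single methylene carbon links C1 and C5.

B: Which bonds change?

A: C8-C5 and C3-C1 form. C3-C8 becomes single. C5-C4 and C6-C1 drop to single bonds, and C4-C6 rises to a double bond.

B: What do we call the step?

A: The drawing shows a Diels-Alder reaction.

B: Suppose someone has only the drawings. What is the reasoning about its height?

A: The forecaster saw the structures, the changing bonds, the method and the questions, and no number. The forecaster reasoned that the ring would lock the cyclopentadiene in its reactive shape and keep its cost small. The forecaster reasoned that the amide would be a weak acceptor because nitrogen donation would dampen the pull of the carbonyl group. It thought the electron-rich aryl group would donate into the alkene and lower its electrophilicity.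

B: Would the alkene substituents pay anything else?

A: The forecaster expected both of them to lose some conjugation with the double bond. It thought these factors would raise the barrier. The forecaster judged that dispersion contact between the large groups and the diene would work against that. It assumed that no entropy penalty would enter the electronic energy.

B: And the two new bonds?

A: The forecaster reasoned that the carbonyl group would polarize the alkene and make C8 the electrophilic site. It expected the aryl group to offset this in part. It also expected the amide to be a weak polarizer. The forecaster concluded that the two new bonds would differ only slightly, with C8-C5 the shorter and C3-C1 the longer.

B: Then on to the calculation. What kind of numbers are these?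

A: The origin of energies and structures is OrbMol v2, a neural network potential. The potential was built to copy ωB97M-V with def2-TZVPD. Geometries and energies both include a correction from a small network taught on like steps at the potential's target DFT level. Note that the measure is gas-phase electronic energy, from the separated molecules.

B: How large is the barrier?

A: The computation shows an activation barrier of 12.4 kcal/mol. The blind forecast of 16.0 kcal/mol for the barrier was 3.6 kcal/mol too high. One initial conformer underlies the barrier.

B: And the two sides of the equation?

A: The step carries an energy change of -28.3 kcal/mol between the separate, relaxed molecules of both sides.

B: What does the saddle point look like in its bonding?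

A: Here, GFN2-xTB yielded charges and Wiberg bond orders. The two new bonds show a C8-C5 bond order of 0.31 at the saddle point and a C3-C1 bond order of 0.32. The alkene bond has a C3-C8 bond order of 1.43. The diene ring carries a C5-C4 bond order of 1.46, a C4-C6 bond order of 1.40 and a C6-C1 bond order of 1.46.

B: Does charge move between the partners?

A: The substrate has taken up electron density at the saddle point, and the cyclopentadiene has given up electron density at the transition state.

B: What are the distances, then?

A: For comparison, the computed structures have C8-C5 at 1.57 Å at the product end and C3-C1 measuring 1.57 Å in the path's last minimum. The optimised saddle point shows C8-C5 at 2.20 Å. The forecast of 2.20 Å for C8-C5 proved right to the printed digit. The other new bond shows C3-C1 of length 2.21 Å in the transition structure. The guess of 2.28 Å for C3-C1 ended up 0.07 Å too long. The carbonyl group on the alkene lies away from the diene (exo), and the other approach is not told here.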